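`CCC(C)(C)[C:2]#[CH:3].C[S:1][OH:8]>>CCC(C)(C)/[CH:2]=[CH:3]/[S@:1](C)=[O:8]`

`CC(C)(c1c(F)c(F)c(F)c(F)c1F)[C:2]#[CH:3].C[S:1][OH:8]>>CC(C)(c1c(F)c(F)c(F)c(F)c1F)/[CH:2]=[CH:3]/[S@:1](C)=[O:8]`

Read from left to right, both reactions drawn here are of one class: each is a syn addition of a sulfenic acid to an alkyne over five centres, giving the vinyl sulfoxide.

Both reactions use the same reagent and the same kind of alkyne. The reagent is methanesulfenic acid: a sulfur, S1, carrying a methyl group and a hydroxyl oxygen, O8, with H8 on that oxygen. The alkyne is terminal in both members: C3 carries a hydrogen, and C2 is joined to a quaternary carbon that holds two methyl groups.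

The bond changes are shared as well. O8-H8 breaks, and H8 moves to C2, where the C2-H8 bond forms. The C3-S1 bond forms at the terminal carbon. C2-C3, drawn as a triple bond in the alkyne, is drawn as a double bond in the product. O8 stays on S1, and the link between sulfur and oxygen is drawn double in the product.

The one change in the drawing is the fourth substituent on the quaternary carbon. In the ethyl member it is an ethyl group. In the pentafluorophenyl member it is a benzene ring with fluorine on all five remaining ring carbons. This group sits on neither C2 nor C3: it is attached to the quaternary carbon, which stands between it and C2, and none of its own bonds form or break. Each product is a vinyl sulfoxide, with the methyl sulfoxide group on C3, and with H8 and the quaternary carbon on C2.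

At 1.0 kcal/mol or less a gap counts as too close to call; one set of geometries, from B3LYP-D3(BJ)/def2-SVP, serves both levels; the zero of both barriers is the separated molecules; the kind of energy and the medium stay the same throughout: electronic energy, in the gas phase.

For the ethyl member the barrier at B3LYP/def2-SVP is 15.4 kcal/mol, for the pentafluorophenyl member it is 13.5 kcal/mol; between the two lies a gap of 1.9 kcal/mol, the pentafluorophenyl member being the lower.

The ethyl member's barrier stands at 9.2 kcal/mol and the pentafluorophenyl member's at 6.5 kcal/mol at B3LYP-D3(BJ)/def2-SVP; the gap is 2.7 kcal/mol, and the lower barrier is the pentafluorophenyl member's.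

From B3LYP/def2-SVP to B3LYP-D3(BJ)/def2-SVP the ethyl member's barrier moves by -6.2 kcal/mol and the pentafluorophenyl member's by -7.0 kcal/mol; the gap, the pentafluorophenyl member's barrier less the ethyl member's, goes from -1.9 kcal/mol to -2.7 kcal/mol: a move of 0.8 kcal/mol.

Over 212 counted pairs, made of 169 reactions of this class, a barrier's move has a median size of 6.9 kcal/mol, a gap's move one of 0.5 kcal/mol, and eight of ten gaps move by no more than 1.2 kcal/mol; counted over the 98 pairs whose gap is called at B3LYP/def2-SVP: the same order at B3LYP-D3(BJ)/def2-SVP in 79, the other order in none, too close to call in 19; this pair is among those counted.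

Where a further pair of the class comes in, the gap at B3LYP/def2-SVP stands for the gap at B3LYP-D3(BJ)/def2-SVP, give or take 1.2 kcal/mol in eight cases of ten; the barriers themselves move at least twice as far: 6.9 kcal/mol in the median against 0.5 kcal/mol; how true either level is lies outside these numbers.

With 0.8 kcal/mol, the move of this pair's gap lies within the allowance of 1.2 kcal/mol; and the order stands: the lower barrier is the pentafluorophenyl member's at B3LYP/def2-SVP and at B3LYP-D3(BJ)/def2-SVP.

How often such an estimate holds was counted on some computed cases of the class; for further cases it may hold less often.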